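A: Here is the step: `C/[CH:4]=[CH:2]/[CH2:9][SiH2:8]c1cccc(C#N)c1>>C[C@@H:4]([CH:2]=[CH2:9])[SiH2:8]c1cccc(C#N)c1`. On the left, Si8 carries two hydrogens, a benzene ring with a cyano group meta to silicon, and the methylene carbon C9. C9 is bonded to C2, C2 is double-bonded to C4, and C4 bears a methyl group and one hydrogen. That double bond is drawn trans, and the left side has no stereocentre.

B: And on the right, Si8 stands on C4, which keeps its methyl group and its hydrogen and holds C2 as well. C2 is now double-bonded to C9, a terminal methylene. C4 has four different groups on it, and one configuration is drawn there. The ring, its cyano group and the two hydrogens on silicon appear unchanged on both sides.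

A: So Si8-C4 forms and Si8-C9 breaks. C2-C4 drops to a single bond, and C9-C2 rises to a double bond. The chain of four carbons stays intact, and C2 stands between the two carbons that exchange Si8.

B: Give the step its class.

A: The step drawn here, read from left to right, is a 1,3-silyl shift of an allylsilane.

B: Then the open matters are where Si8 stands along the way and how high the energy goes. Fix the terms for that.

A: Unless the sentence names something else, read every energy as electronic energy at B3LYP-D3(BJ)/def2-SVP in the gas phase and every barrier as measured from the minimum at the reactant end of the path. For the bonds, the bond orders are of Wiberg's kind, in the IAO basis.

B: Begin with Si8 and its distances to C4 and C9.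

A: Once 3% of the stretch of the path in which the bonds change lies behind, the electronic energy at B3LYP-D3(BJ)/def2-SVP in the gas phase has come to 28.5 kcal/mol above the minimum at the reactant end of the path; Si8-C4 measures 2.77 Å (bond order 0.04), Si8-C9 measures 1.95 Å (0.80).

B: Where does the transition state lie?

A: The transition state comes at 51% of the stretch of the path in which the bonds change. Judged by how far the bond changes have come at the transition state, 51% on average (under 40% early, over 60% late), the transition state is central; the per cent of the stretch says where it lies on the way, which is another measure. Along the path the bonds change in one stage.

B: How high does the energy stand at that transition state?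

A: The calculation finds a barrier that comes to 51.8 kcal/mol in electronic energy above the minimum at the reactant end of the path at B3LYP-D3(BJ)/def2-SVP in the gas phase. Beside it stands a barrier that comes to 49.4 kcal/mol in electronic energy above the minimum at the reactant end of the path at ωB97M-V/def2-TZVP//B3LYP-D3(BJ)/def2-SVP in the gas phase.

B: What do Si8-C4 and Si8-C9 measure at the transition state?

A: Once 51% of the stretch of the path in which the bonds change lies behind, the electronic energy at B3LYP-D3(BJ)/def2-SVP in the gas phase has come to 51.8 kcal/mol above the minimum at the reactant end of the path; Si8-C4 measures 2.32 Å (bond order 0.27), Si8-C9 measures 2.34 Å (0.25).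

B: Now Si8 again, with C4 and C9, beyond the transition state.

A: Once 75% of the stretch of the path in which the bonds change lies behind, the electronic energy at B3LYP-D3(BJ)/def2-SVP in the gas phase has come to 42.2 kcal/mol above the minimum at the reactant end of the path; Si8-C4 measures 2.10 Å (bond order 0.60), Si8-C9 measures 2.56 Å (0.09). The point at 75% of that stretch is not the path's end: its energy stands 37.7 kcal/mol above the minimum at the product end of the path. The step has a 4.5 kcal/mol reaction energy in electronic energy between the minima at the two ends of the path at B3LYP-D3(BJ)/def2-SVP in the gas phase.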